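`CS(=O)(=O)/[CH:5]=[CH:7]/[CH:4]=[CH2:3].O=C1NC(=O)[CH:9]=[CH:6]1`

The ring of atoms in which the bonds change at the saddle point has six members, C3, C4, C7, C5, C9 and C6, and both molecules bring their atoms to it in the reaction as drawn: `CS(=O)(=O)/[CH:5]=[CH:7]/[CH:4]=[CH2:3].O=C1NC(=O)[CH:9]=[CH:6]1>>CS(=O)(=O)[C@H:5]1[CH:7]=[CH:4][CH2:3][C@H:6]2C(=O)NC(=O)[C@@H:9]12`. The step drawn here, read from left to right, is a Diels-Alder reaction. The diene carries a methylsulfonyl group on C5 and ends in a methylene carbon, C3. The dienophile holds C6 and C9 in a five-membered ring with two carbonyl groups and a nitrogen. Two bonds are new: C3-C6 forms and C5-C9 forms. C3-C4 drops to a single bond, C7-C5 drops to a single bond, C6-C9 drops to a single bond, and C4-C7 rises to a double bond. The transition state is endo: the rest of the dienophile's ring, the ring that holds C6 and C9, points towards the diene's two inner carbons, C4 and C7.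

The saddle point and the minima on both sides were optimised at B3LYP-D3(BJ)/def2-SVP. Every other level in this discussion is a single point on those geometries: first PBE0-D3(BJ)/def2-SVP, then ωB97X-D/def2-TZVP. How high does this one saddle point stand above the separated molecules at the level of its geometry? What barrier do the two single points assign to the same structures? And what reaction energy goes with each level?

The setting, unless another is named: electronic energy, B3LYP-D3(BJ)/def2-SVP, the gas phase, with a barrier measured from the separated molecules. The optimised saddle point comes with a 4.7 kcal/mol barrier above the separated molecules, in electronic energy at B3LYP-D3(BJ)/def2-SVP in the gas phase. The first single point yields a 3.4 kcal/mol barrier above the separated molecules, in electronic energy at PBE0-D3(BJ)/def2-SVP//B3LYP-D3(BJ)/def2-SVP in the gas phase. The second single point returns a 15.9 kcal/mol barrier above the separated molecules, in electronic energy at ωB97X-D/def2-TZVP//B3LYP-D3(BJ)/def2-SVP in the gas phase.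

Now the reaction energies, between the same minima. The calculation assigns the step a -54.0 kcal/mol reaction energy between the separate, relaxed molecules of the two sides, in electronic energy at B3LYP-D3(BJ)/def2-SVP in the gas phase. The first single point yields a -62.9 kcal/mol reaction energy between the separate, relaxed molecules of the two sides, in electronic energy at PBE0-D3(BJ)/def2-SVP//B3LYP-D3(BJ)/def2-SVP in the gas phase. The second single point returns a -46.9 kcal/mol reaction energy between the separate, relaxed molecules of the two sides, in electronic energy at ωB97X-D/def2-TZVP//B3LYP-D3(BJ)/def2-SVP in the gas phase.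

Now the barrier alone, each single point against the level of the geometry. Going from B3LYP-D3(BJ)/def2-SVP to PBE0-D3(BJ)/def2-SVP//B3LYP-D3(BJ)/def2-SVP, in electronic energy in the gas phase, lowers the barrier, counted from the separated molecules, by 1.3 kcal/mol. For the second single point, going from B3LYP-D3(BJ)/def2-SVP to ωB97X-D/def2-TZVP//B3LYP-D3(BJ)/def2-SVP, in electronic energy in the gas phase, raises the barrier, counted from the separated molecules, by 11.2 kcal/mol.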